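How high is the barrier of this step, and how far does that number differ from one level of theory to the next?

The bonds to be broken and remade stand in `C[C@@H:5]1[CH:4]=[C:2](C(F)(F)F)[CH2:9][S:3]1(=O)=O>>C/[CH:5]=[CH:4]/[C:2](C(F)(F)F)=[CH2:9].O=[S:3]=O`. C5-S3 breaks and C9-S3 breaks, and no pair of atoms gains a bond it lacked. In the same step C5-C4 rises to a double bond, C2-C9 rises to a double bond, and C4-C2 drops to a single bond. The reactant is a five-membered ring of S3, C5, C4, C2 and C9; S3 carries two oxygen atoms, C5 a methyl group and C2 the trifluoromethyl group. So S3 leaves with its two oxygen atoms as sulfur dioxide, and the four ring carbons remain as an open chain, the diene. The step drawn here, read from left to right, is a cheletropic loss of sulfur dioxide from a 3-sulfolene to a diene.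

The saddle point and the minima on both sides were optimised at B3LYP-D3(BJ)/def2-SVP, and every other level is a single point on those geometries. How high is the saddle point at that level? What does each other level do to the number? And what of the energy between the two sides? What follows is electronic energy at B3LYP-D3(BJ)/def2-SVP in the gas phase wherever nothing else is named, with each barrier counted from the reactant at its lowest located minimum.

The shifts come before the barriers. The geometry's own level contains a dispersion term, and that term is the first thing to ask about. At B3LYP-D3(BJ)/def2-SVP, in electronic energy, the D3(BJ) dispersion term moves the barrier, counted from the reactant at its lowest located minimum, by 0.7 kcal/mol, which counts as about the same. The next single point changes the basis set alone. Going from B3LYP-D3(BJ)/def2-SVP to B3LYP-D3(BJ)/def2-TZVP//B3LYP-D3(BJ)/def2-SVP, in electronic energy in the gas phase, raises the barrier, counted from the reactant at its lowest located minimum, by 4.2 kcal/mol. Then comes a different functional with a different basis set. Going from B3LYP-D3(BJ)/def2-SVP to M06-2X/6-31G(d)//B3LYP-D3(BJ)/def2-SVP, in electronic energy in the gas phase, raises the barrier, counted from the reactant at its lowest located minimum, by 10.1 kcal/mol. The last single point again brings a functional and a basis set of its own. Going from B3LYP-D3(BJ)/def2-SVP to ωB97X-D/6-311+G(d,p)//B3LYP-D3(BJ)/def2-SVP, in electronic energy in the gas phase, raises the barrier, counted from the reactant at its lowest located minimum, by 9.2 kcal/mol.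

Now the barriers themselves, level by level, in that same order. The calculation finds a barrier of 20.1 kcal/mol in electronic energy above the reactant at its lowest located minimum at B3LYP-D3(BJ)/def2-SVP in the gas phase. Those same structures show a barrier of 19.4 kcal/mol in electronic energy above the reactant at its lowest located minimum at B3LYP/def2-SVP//B3LYP-D3(BJ)/def2-SVP in the gas phase. The saddle point carries a barrier of 24.3 kcal/mol in electronic energy above the reactant at its lowest located minimum at B3LYP-D3(BJ)/def2-TZVP//B3LYP-D3(BJ)/def2-SVP in the gas phase. The reactant then faces a barrier of 30.2 kcal/mol in electronic energy above the reactant at its lowest located minimum at M06-2X/6-31G(d)//B3LYP-D3(BJ)/def2-SVP in the gas phase. The last single point has a barrier of 29.3 kcal/mol in electronic energy above the reactant at its lowest located minimum at ωB97X-D/6-311+G(d,p)//B3LYP-D3(BJ)/def2-SVP in the gas phase.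

What remains is the energy between the two sides: the reactant on one, the diene and sulfur dioxide as separate molecules on the other. The step has a 7.5 kcal/mol reaction energy in electronic energy between the separate, relaxed molecules of the two sides at B3LYP-D3(BJ)/def2-SVP in the gas phase. The same structures carry a -0.1 kcal/mol reaction energy in electronic energy between the separate, relaxed molecules of the two sides at B3LYP/def2-SVP//B3LYP-D3(BJ)/def2-SVP in the gas phase. Its two sides are separated by an 11.8 kcal/mol reaction energy in electronic energy between the separate, relaxed molecules of the two sides at B3LYP-D3(BJ)/def2-TZVP//B3LYP-D3(BJ)/def2-SVP in the gas phase. The diene and sulfur dioxide, set against the reactant, show a 14.4 kcal/mol reaction energy in electronic energy between the separate, relaxed molecules of the two sides at M06-2X/6-31G(d)//B3LYP-D3(BJ)/def2-SVP in the gas phase. The last single points have an 11.8 kcal/mol reaction energy in electronic energy between the separate, relaxed molecules of the two sides at ωB97X-D/6-311+G(d,p)//B3LYP-D3(BJ)/def2-SVP in the gas phase.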